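Notes to self on the shift of the carboxyl group in `[CH2:7]=[C:5]=[N:1][C:9](=O)O`, giving `N#CCC(=O)O`.

On seeing the structures, the forecaster thought of an intramolecular shift of a whole group. Read off the drawing: C9 carries the carbonyl oxygen and the hydroxyl group, and in the reactant it is bonded to N1. N1 is double-bonded to C5, and C5 is double-bonded to the methylene carbon C7. In the product C9 is bonded to C7, and C5 and N1 make up the cyano group. The labelled reaction is `O=[C:9](O)[N:1]=[C:5]=[CH2:7]>>O=[C:9](O)[CH2:7][C:5]#[N:1]`. So C7-C9 forms and C9-N1 breaks, and both bonds share C9.

The forecaster reasoned that C9 would have to be bridged between N1 and C7 with C5 as a further corner, so it pictured a four-membered ring at the saddle point. The forecaster argued that the carbonyl group on C9 could let that carbon act as a bridging electrophile, and it thought that this should ease the shift. It reasoned that the tight angles of such a ring would still be costly. The forecaster judged the cumulated reactant to be high in energy, and it assumed that the product would lie well below it. From that driving force it concluded that the transition state should come early. On the geometry, the forecaster expected C9-N1 to be only moderately stretched and C7-C9 to be still long. The forecaster thought that the ring and the loss of a strong carbon-nitrogen bond should make the step slow, so it guessed a high barrier.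

Now the calculation, starting with geometry. The reacting atoms N1, C5, C7 and C9 form a ring of four atoms at the saddle point, and the path runs in one stage. For a reference on the breaking bond, the optimised reactant has a C9-N1 distance of 1.40 Å at the reactant end of the path. The saddle point then shows a C9-N1 distance of 1.98 Å at the transition state. On this length, the forecast of 1.85 Å for C9-N1 is 0.13 Å shorter than the calculated value and counts as a hit. Next the new bond: the same structure has a C7-C9 distance of 2.25 Å. The forecast of 2.15 Å for C7-C9 is 0.10 Å shorter than the calculated value and counts as a hit. For reference, the finished bond shows up as a C7-C9 distance of 1.53 Å at the product end of the path.

The saddle point is identified by a single imaginary frequency of 596i cm-1. Within that mode, C9-N1 makes up 59% of the stretching of the two forming and breaking bonds in the imaginary mode, and C7-C9 makes up 41% of the stretching of the two forming and breaking bonds in the imaginary mode.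

How far have the bonds come? A convention to fix in these notes: by bond order is meant the Wiberg bond order in the IAO basis, by charge the IAO charge, at B3LYP-D3(BJ)/def2-SVP. The two bonds at C9 come out with a bond order of 0.28 for C9-N1 at the transition state and a bond order of 0.25 for C7-C9. The other two ring bonds have a bond order of 2.19 for C5-N1 and a bond order of 1.28 for C7-C5. In terms of progress, C9-N1 has covered 74% of the way to its product bond order, while C7-C9 has covered 24% of the way to its product bond order. As for the sequence, along the path C7-C9 lags behind C9-N1. Averaged, the two forming and breaking bonds have made 49% of their change in bond order on average at the transition state. Where the saddle point sits on the path: the blind forecast that the transition state would be early does not hold: this is a central transition state.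

Charges, each beside its reactant value. C9 carries 0.60 e on C9 at the reactant end of the path and 0.62 e on C9 at the transition state. The nitrogen has -0.24 e on N1 at the reactant end of the path and -0.28 e on N1 at the transition state. On the methylene carbon I find -0.43 e on C7 at the reactant end of the path and -0.44 e on C7 at the transition state.

Energies come at the end. Convention: unless something else is named, an energy here is an electronic energy at ωB97M-V/def2-TZVP on geometries from B3LYP-D3(BJ)/def2-SVP in the gas phase, and a barrier is counted from the minimum at the reactant end of the path. The two ends of the path are separated by a reaction energy in electronic energy between the minima at the two ends of the path at ωB97M-V/def2-TZVP//B3LYP-D3(BJ)/def2-SVP in the gas phase that comes to -23.3 kcal/mol. The climb to the four-atom ring comes out as a barrier of 64.2 kcal/mol in electronic energy above the minimum at the reactant end of the path at ωB97M-V/def2-TZVP//B3LYP-D3(BJ)/def2-SVP in the gas phase. For the height, the blind forecast of 38.0 kcal/mol for the barrier in electronic energy above the minimum at the reactant end of the path at ωB97M-V/def2-TZVP//B3LYP-D3(BJ)/def2-SVP in the gas phase lies 26.2 kcal/mol under the calculated value.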